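The exam question: trace the reaction below along its path, from the reactant end to the product end, and give the height of its barrier.

At the reactant end stand the two partners of the reaction as drawn: `C/[N+:5]([CH2-:4])=[CH:9]/[C:6](C)=O.CO[C:3](C)=[CH2:8]>>CO[C@@:3]1(C)[CH2:4][N:5](C)[C@H:9]([C:6](C)=O)[CH2:8]1`. As drawn, from left to right, this step is a 1,3-dipolar cycloaddition of an azomethine ylide to an alkene.

One partner, `C/[N+:5]([CH2-:4])=[CH:9]/[C:6](C)=O`, is a chain of three atoms, C4, N5 and C9. C4 is a methylene end with a formal negative charge. N5 carries a formal positive charge and a methyl group, and it is doubly bonded to C9. C9 holds one hydrogen and the carbonyl carbon C6, which in turn bears a methyl group and the carbonyl oxygen. The other partner, `CO[C:3](C)=[CH2:8]`, has its double bond between C3 and C8: C8 is a terminal methylene, and C3 carries a methoxy group and a methyl group.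

The product, `CO[C@:3]1(C)[CH2:8][C@@H:9]([C:6](C)=O)[N:5](C)[CH2:4]1`, is a five-membered ring that holds one nitrogen atom and no formal charge. Two bonds form, C9-C8 and C4-C3, and C8-C3 and N5-C9 each drop to a single bond. In the ring, C3 carries the methoxy and methyl groups, C9 keeps the carbonyl group of C6, and N5 keeps its methyl group. The transition state on this path has the exo shape, with methyl as the reference group, and in it the carbonyl group of C6 is s-cis to the reacting N5-C9 double bond.

By bond order is meant the Wiberg bond order in the IAO basis. Along the path the bonds change in one stage.

Where does the transition state lie? The transition state comes at 40% of the stretch of the path in which the bonds change. What follows is electronic energy at B3LYP-D3(BJ)/def2-SVP in the gas phase, with each barrier counted from the complex of the two partners, wherever nothing else is named.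

The atoms to watch are C9 and C8 on one side and C4 and C3 on the other. The point at 40% of the stretch of the path in which the bonds change has an electronic energy at B3LYP-D3(BJ)/def2-SVP in the gas phase of 14.5 kcal/mol above the complex of the two partners, with 2.43 Å for C9-C8 (bond order 0.26), 2.23 Å for C4-C3 (0.36).

How high is the barrier? The computed answer is a barrier of 14.5 kcal/mol above the complex of the two partners, in electronic energy at B3LYP-D3(BJ)/def2-SVP in the gas phase. Beside it stands a barrier of 16.2 kcal/mol above the complex of the two partners, in electronic energy at ωB97M-V/def2-TZVP//B3LYP-D3(BJ)/def2-SVP in the gas phase.

How far have the two forming bonds come at the transition state? At the transition state the two forming bonds stand, on average, at 33% of their change in bond order; under 40% counts as early and over 60% as late, so it is early; the per cent of the stretch measures something else, the place on the way.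

Then the same atoms are the ones to look at: C9 and C8, C4 and C3. The point at 76% of the stretch of the path in which the bonds change has an electronic energy at B3LYP-D3(BJ)/def2-SVP in the gas phase of 4.4 kcal/mol below the complex of the two partners, with 2.08 Å for C9-C8 (bond order 0.68), 1.76 Å for C4-C3 (0.83).

The point at 76% of that stretch is not the path's end: its energy stands 29.6 kcal/mol above the minimum at the product end of the path. The step as drawn has a reaction energy of -34.0 kcal/mol between the minima at the two ends of the path, in electronic energy at B3LYP-D3(BJ)/def2-SVP in the gas phase. On the same geometries the more reliable ωB97M-V/def2-TZVP gives this step a reaction energy of -43.3 kcal/mol.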